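Which bonds change between the two molecules of `CC[N+:5](=[CH2:8])[O-:1].Clc1cccc([C:9]#[N:2])c1>>CC[N:5]1[CH2:8][N:2]=[C:9](c2cccc(Cl)c2)[O:1]1`, and what does each reacting atom carry?

The ring of atoms in which the bonds change at the saddle point has five members: O1, N5, C8, N2 and C9. As drawn, from left to right, this step is a 1,3-dipolar cycloaddition of a nitrone to a nitrile.

Take the two molecules in turn. On the left stands the nitrone. N5 carries the formal positive charge and has three substituents: an ethyl group, the oxygen O1, and the methylene carbon C8, which is joined to N5 by a double bond. O1 carries the formal negative charge and is bonded to N5 alone. C8 carries two hydrogens.

The second molecule is the nitrile, a benzene ring with two substituents, a chlorine atom and a cyano group. One ring carbon stands between the two ring carbons that hold them. In the cyano group, C9 is attached to the benzene ring on one side and joined to N2 by a triple bond on the other. N2 is the terminal atom of the molecule. The chlorine atom is no reacting atom.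

Now the changes. Each end of the nitrone bonds to one end of the cyano group. C8-N2 forms, joining the methylene carbon to the nitrile nitrogen. O1-C9 forms, joining the oxygen to the nitrile carbon. C8-N5 drops to a single bond. N2-C9, a triple bond on the left of the arrow, is drawn as a double bond on the right. N5-O1 is drawn as a single bond on both sides of the arrow.

New in the product is a ring that holds no formal charge: N5 still bears the ethyl group, C8 its two hydrogens and C9 the chlorinated benzene ring, while N2 and O1 carry no substituent outside the ring.

Both barriers count from the separated molecules, at B3LYP-D3(BJ)/def2-SVP in the gas phase, with geometries and harmonic frequencies of that level; in this class two molecules meet at the saddle point. Vibrations keep half a quantum each even at absolute zero: the zero-point energy; its change on the way to the saddle point goes into the barrier. This reaction's barrier: 7.4 kcal/mol in electronic energy, 9.1 kcal/mol with zero-point energy; the correction is +1.7 kcal/mol. In the 49 reactions counted for this class the median correction is +1.5 kcal/mol, four in five from +1.1 kcal/mol to +1.7 kcal/mol. For a further reaction of the class: its electronic barrier plus 1.5 kcal/mol, margin 0.4 kcal/mol: enough in at least four of five counted reactions. 7.4 kcal/mol plus 1.5 kcal/mol makes 8.9 kcal/mol; computed: 9.1 kcal/mol; the gap, 0.2 kcal/mol, lies inside the margin.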